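`[H]/N=[CH:1]/[O:6]N(C)/[N:8]=[N:7]\[H]`

Notes to self on the ring where the bonds change: at the saddle point the reacting atoms form a ring of four atoms. From the drawn structures these are C1, O6, the methyl-bearing nitrogen between O6 and N8, and N8 itself. The reaction is `[H]/N=[CH:1]/[O:6]N(C)/[N:8]=[N:7]\[H]>>[H]/N=[CH:1]/[N+:8](N(C)[O-:6])=[N:7]/[H]`.

Reading the reactant `[H]/N=[CH:1]/[O:6]N(C)/[N:8]=[N:7]\[H]`: C1 is the imine carbon and hangs on O6. O6 is bonded to the nitrogen that carries the methyl group, and that nitrogen is bonded to N8, which is double-bonded to N7. In the product `[H]/N=[CH:1]/[N+:8](N(C)[O-:6])=[N:7]/[H]` the imine carbon has moved over to N8. C1-N8 forms and C1-O6 breaks in the same step. O6 stays on the methyl-bearing nitrogen and ends with a formal negative charge, while N8 ends with a formal positive charge. So a neutral molecule turns into one drawn with separated charges, and the carbon group shifts between two atoms that share one neighbour.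

Questions to keep open while reading on. How high is the climb for this shift? How much does that number move when the level is changed and the structures are kept?

Convention, so I do not mix things up later: what follows is electronic energy at B3LYP-D3(BJ)/def2-SVP in the gas phase wherever nothing else is named, with each barrier counted from the minimum at the reactant end of the path.

All structures come from that one optimisation. The step shows a barrier of 46.5 kcal/mol in electronic energy above the minimum at the reactant end of the path at B3LYP-D3(BJ)/def2-SVP in the gas phase. The product end then lies at a reaction energy of 21.1 kcal/mol in electronic energy between the minima at the two ends of the path at B3LYP-D3(BJ)/def2-SVP in the gas phase.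

Now the other levels, one name after another. The single points give a barrier of 46.8 kcal/mol in electronic energy above the minimum at the reactant end of the path at B3LYP/def2-SVP//B3LYP-D3(BJ)/def2-SVP in the gas phase. For the comparison, going from B3LYP-D3(BJ)/def2-SVP to B3LYP/def2-SVP//B3LYP-D3(BJ)/def2-SVP, in electronic energy in the gas phase, moves the barrier, counted from the minimum at the reactant end of the path, by 0.3 kcal/mol, which counts as about the same. The two ends are separated by a reaction energy of 21.9 kcal/mol in electronic energy between the minima at the two ends of the path at B3LYP/def2-SVP//B3LYP-D3(BJ)/def2-SVP in the gas phase.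

Next in my list: the same structures yield a barrier of 52.1 kcal/mol in electronic energy above the minimum at the reactant end of the path at M06-2X/def2-TZVP//B3LYP-D3(BJ)/def2-SVP in the gas phase. Here going from B3LYP-D3(BJ)/def2-SVP to M06-2X/def2-TZVP//B3LYP-D3(BJ)/def2-SVP, in electronic energy in the gas phase, raises the barrier, counted from the minimum at the reactant end of the path, by 5.5 kcal/mol. Alongside it stands a reaction energy of 29.7 kcal/mol in electronic energy between the minima at the two ends of the path at M06-2X/def2-TZVP//B3LYP-D3(BJ)/def2-SVP in the gas phase.

For the remaining one I note a barrier of 51.3 kcal/mol in electronic energy above the minimum at the reactant end of the path at ωB97M-V/def2-TZVP//B3LYP-D3(BJ)/def2-SVP in the gas phase. Its companion number is a reaction energy of 30.3 kcal/mol in electronic energy between the minima at the two ends of the path at ωB97M-V/def2-TZVP//B3LYP-D3(BJ)/def2-SVP in the gas phase. As for the shift, going from B3LYP-D3(BJ)/def2-SVP to ωB97M-V/def2-TZVP//B3LYP-D3(BJ)/def2-SVP, in electronic energy in the gas phase, raises the barrier, counted from the minimum at the reactant end of the path, by 4.8 kcal/mol.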